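`CS[C:3](=[S:8])[O:4][CH2:6][C@@H:9](C)F`

The thiocarbonyl carbon C3 bears a methylsulfanyl group, the doubly bonded sulfur S8 and the singly bonded oxygen O4; O4 carries the methylene carbon C6, and next to C6 stands C9, a stereocentre bearing a methyl group, a fluorine atom and the hydrogen H9. The step as drawn is `CS[C:3](=[S:8])[O:4][CH2:6][C@@H:9](C)F>>CS[C:3]([SH:8])=[O:4].C[C:9](F)=[CH2:6]`. The step drawn here, read from left to right, is a Chugaev elimination. The reactant is a xanthate ester, a single molecule in which the thiocarbonyl group and the fluorinated chain are linked through O4. In this molecule S8 bears no hydrogen, and the drawn path from S8 to H9 runs over C3, O4, C6 and C9. One bond forms: H9-S8, which places H9 on sulfur. Two bonds break: H9-C9 and C6-O4, and this second break divides the molecule into two products. Three other bonds change their order: C9-C6 rises to a double bond, O4-C3 rises to a double bond, and C3-S8 drops to a single bond. At the saddle point the reacting atoms form a ring of six atoms: S8, C3, O4, C6, C9 and H9. The methylsulfanyl group on C3 and the methyl group and fluorine atom on C9 keep their drawn bonds throughout. One product is a dithiocarbonate with a carbonyl group and a thiol group; the other is a fluoroalkene, in which C9 is no longer a stereocentre. The geometries come from B3LYP-D3(BJ)/def2-SVP; the barriers, electronic energies in the gas phase, count from the reactant at its lowest located minimum. The barrier of this step: 43.2 kcal/mol at B3LYP-D3(BJ)/def2-SVP; 49.4 kcal/mol at ωB97M-V/def2-TZVP; the move, +6.2 kcal/mol. Eight of ten of the 105 steps of its class computed alike show a move between +5.3 kcal/mol and +7.5 kcal/mol, with a median of +6.2 kcal/mol: this step lies inside that span. The barrier at B3LYP-D3(BJ)/def2-SVP with the class's median added came within 1.3 kcal/mol of the barrier at ωB97M-V/def2-TZVP in eight of ten or more of these steps: allow for as much on a next step of the class. For this step the sum is 49.4 kcal/mol and the barrier at ωB97M-V/def2-TZVP 49.4 kcal/mol: 0.0 kcal/mol apart, within the allowance; with nothing added the two barriers lie 6.2 kcal/mol apart; this step is one of the 105 steps counted.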